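Study note for later: a five-membered ring that sheds sulfur dioxide.

What the forecaster could see: the structures, the bonds that change, the level, the medium and the question asked. What it could not see: any number of the calculation. So I start where it started, with the drawing. The reactant is `O=[S:2]1(=O)[CH2:4][CH:8]=[C:1](c2ccccn2)[CH2:5]1`. Its ring has five atoms: S2, C4, C8, C1 and C5. S2 carries two oxygens, C8 and C1 share the ring double bond, and C1 carries the pyridyl group, attached through the pyridine carbon next to nitrogen. C4 is bonded to C8 and C5 is bonded to C1, and both are methylene carbons. C8 holds one hydrogen. Two bonds break, C4-S2 and C5-S2, and the products are `O=S=O` and the diene `[CH2:4]=[CH:8][C:1](=[CH2:5])c1ccccn1`. On the carbon side, C4-C8 rises to a double bond, C1-C5 rises to a double bond and C8-C1 drops to a single bond.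

Now the reasoning from those structures alone. The forecaster reasoned that both carbon-sulfur bonds would have to stretch before the incipient diene and the departing small molecule paid anything back. It thought that this stretching would be the main cost in the barrier. The pyridyl group on C1 should help by conjugating with the forming diene, and that help should take a little off the barrier. On the two breaking bonds, the forecaster argued from an allyl fragment. Loosening C4-S2 should spread allyl character over C4, C8 and C1, with the pyridyl group at the end of that fragment, where it should stabilise best. Loosening C5-S2 would put the pyridyl group at the centre of the allyl, where it should do little. The forecaster concluded that C4-S2 would be the longer bond at the transition state. Both bonds should stand clearly beyond a normal single bond and short of separation. The forecaster judged that the geometry would be central.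

Now to the computed side, with one convention noted: unless something else is named, an energy here is a free energy (harmonic, 1 atm) at ωB97M-V/def2-TZVP on geometries from B3LYP-D3(BJ)/def2-SVP in the gas phase, and a barrier is counted from the reactant at its lowest located minimum. The climb from there comes out as a 32.3 kcal/mol barrier in free energy (harmonic, 1 atm) above the reactant at its lowest located minimum at ωB97M-V/def2-TZVP//B3LYP-D3(BJ)/def2-SVP in the gas phase. The blind forecast of 33.0 kcal/mol for the barrier in free energy (harmonic, 1 atm) above the reactant at its lowest located minimum at ωB97M-V/def2-TZVP//B3LYP-D3(BJ)/def2-SVP in the gas phase lies 0.7 kcal/mol over the calculated value and counts as a hit. For the whole step, the calculation has a reaction energy of 4.8 kcal/mol in free energy (harmonic, 1 atm) between the separate, relaxed molecules of the two sides at ωB97M-V/def2-TZVP//B3LYP-D3(BJ)/def2-SVP in the gas phase.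

On to the saddle point, which carries a single imaginary frequency of 279i cm-1. Looking at that motion, of the stretching of the two breaking bonds in the imaginary mode, C4-S2 makes up 49%.

Take C4-S2: the path begins with a C4-S2 distance of 1.84 Å at the reactant end of the path, and the saddle point shows a C4-S2 distance of 2.49 Å at the transition state. The forecast of 2.45 Å for C4-S2 is 0.04 Å shorter than the calculated value and counts as a hit.

Now C5-S2: the path begins with a C5-S2 distance of 1.83 Å at the reactant end of the path, and the saddle point shows a C5-S2 distance of 2.16 Å at the transition state. The forecast of 2.30 Å for C5-S2 is 0.14 Å longer than the calculated value and counts as a hit.

Next the electrons. The bond orders are of Wiberg's kind, in the IAO basis and the charges are IAO charges, at B3LYP-D3(BJ)/def2-SVP. The sulfur atom S2 carries a charge of 1.92 e on S2 at the reactant end of the path, then a charge of 1.52 e on S2 at the transition state. C4 has a charge of -0.44 e on C4 at the reactant end of the path, then a charge of -0.30 e on C4 at the transition state. C5 has a charge of -0.44 e on C5 at the reactant end of the path, then a charge of -0.34 e on C5 at the transition state.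

In the carbon frame, the saddle point has a C4-C8 bond order of 1.48, a C1-C5 bond order of 1.29 and a C8-C1 bond order of 1.40. Back at the sulfur, the same point has a C4-S2 bond order of 0.26 and a C5-S2 bond order of 0.44. In terms of progress, C4-S2 has made 65% of its change in bond order, and C5-S2 has made 42% of its change in bond order. At the transition state, C5-S2 is less advanced than C4-S2. The step has a synchronicity of 0.79 at the transition state, and along the path the bonds change in one stage. The two breaking bonds have made 54% of their change in bond order on average at the transition state. The blind forecast that the transition state would be central holds: the transition state is central.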